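What did the forecaster have in front of it, and what was withheld? It had the two drawn structures, `C=[CH:1][O:3]/[C:8](N)=[CH:5]/C` and `C=[CH:1][CH:5](C)[C:8](N)=[O:3]`, the list of bonds that change, the method and the medium. It had no energy, no distance and no bond order from any calculation.

The drawings alone say this. C1 is the vinyl carbon bonded to O3. O3 is bonded to C8, which carries the amino group and is doubly bonded to C5, and C5 carries a methyl group. In the product C1 sits on C5, and O3 is the oxygen of a carbonyl group at C8. So C1-C5 forms and C1-O3 breaks. C8-O3 rises to a double bond, and C8-C5 drops to a single bond. The reacting atoms C1, O3, C8 and C5 close a ring of four atoms at the transition state.

How did the forecast get from there to numbers? The forecaster reasoned that the migrating carbon is the one directly attached to oxygen, so that only the tight four-centred route would be open to it. It thought that such a shift of a planar carbon unable to invert is disfavoured by symmetry, so the barrier should be high. Against this the forecaster argued that the amino group would push electron density toward C5 and would steady the positive character growing at C8. It expected the amide to be much more stable than the starting ether, which should pull the breaking of the carbon-oxygen bond toward the reactant side. The forecaster assumed that a good deal of carbon-carbon bonding would still be needed to cross the saddle point. It pictured the breaking bond as stretched and the forming bond as still long, and it judged both to be about equally developed, so that the transition state would be central. The barrier it guessed was a balance of the unfavourable ring against the help expected from the amino group and from the energy released.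

What has to be known first is whether there is one saddle point to talk about at all. On that, the path runs in one stage. Then the geometry of that saddle point can be questioned bond by bond. How close has C1 come to C5? The optimised structure has C1-C5 at 2.02 Å at the transition state, against C1-C5 at 1.51 Å at the product end of the path. The blind forecast of 2.10 Å for C1-C5 at the transition state came out 0.08 Å too long, which counts as a hit. And how much has the bond to oxygen stretched? It starts with C1-O3 at 1.36 Å at the reactant end of the path, and the saddle point shows C1-O3 at 1.69 Å at the transition state. On this distance, the forecast of 1.90 Å for C1-O3 came out 0.21 Å too long.

Lengths do not say how much bonding is left, so a second measure is needed, and its meaning must be fixed: by bond order is meant the Wiberg bond order in the IAO basis, by charge the IAO charge. By that measure the saddle point carries a C1-C5 bond order of 0.50 at the transition state and a C1-O3 bond order of 0.58. The two bonds that only change order show a C8-O3 bond order of 1.32 and a C8-C5 bond order of 1.18. Set against the whole change of each bond, C1-C5 stands at 49% of its change in bond order, and C1-O3 stands at 44% of its change in bond order. For the pair, on average the two forming and breaking bonds stand at 47% of their change in bond order. As to where the saddle point lies along the path, the blind forecast that the transition state would be central holds: the transition state is central.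

Does charge pile up anywhere in the ring? The calculation finds O3 with a charge of -0.30 e at the reactant end of the path and O3 with a charge of -0.38 e at the transition state. For the carbon that receives the vinyl group it finds C5 with a charge of -0.30 e at the reactant end of the path and C5 with a charge of -0.29 e at the transition state.

Only now the energies, and a convention has to come with them: unless something else is named, an energy here is an electronic energy at B3LYP-D3(BJ)/def2-SVP in the gas phase, and a barrier is counted from the minimum at the reactant end of the path. Across the whole step the computed result is a -31.7 kcal/mol reaction energy in electronic energy between the minima at the two ends of the path at B3LYP-D3(BJ)/def2-SVP in the gas phase. How high is the climb, and does the answer depend on the functional? Single points on the same geometries give a 56.6 kcal/mol barrier in electronic energy above the minimum at the reactant end of the path at M06-2X/def2-TZVP//B3LYP-D3(BJ)/def2-SVP in the gas phase. A further check gives a 53.3 kcal/mol barrier in electronic energy above the minimum at the reactant end of the path at ωB97M-V/def2-TZVP//B3LYP-D3(BJ)/def2-SVP in the gas phase. At the level of the geometries themselves there is a 52.9 kcal/mol barrier in electronic energy above the minimum at the reactant end of the path at B3LYP-D3(BJ)/def2-SVP in the gas phase. The blind forecast of 42.0 kcal/mol for the barrier in electronic energy above the minimum at the reactant end of the path at B3LYP-D3(BJ)/def2-SVP in the gas phase came out 10.9 kcal/mol too low.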